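The structures as drawn carry one reacting group and one further ring: `c1ccc(-c2ccc[c:6]([N+:7]#[C-:9])c2)cc1>>c1ccc(-c2ccc[c:6]([C:9]#[N:7])c2)cc1`. As drawn, from left to right, this step is a rearrangement of an isocyanide to a nitrile.

The reactant, `[C-:9]#[N+:7][c:6]1cccc(-c2ccccc2)c1`, is built from two six-membered carbon rings joined by a single bond. One of these rings holds C6, the reacting ring carbon, which bears the isocyano group through N7. The other ring, a phenyl group, is attached at the position meta to C6, with one ring carbon between the two substituted positions. Each of the two ring neighbours of C6 bears a hydrogen. Within the isocyano group, N7 is bonded to C6 and joined to C9 by a triple bond. N7 carries a formal positive charge. C9, the terminal atom of the group, carries a formal negative charge and has N7 as its one neighbour.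

Both sides of the arrow hold the same atoms: thirteen carbons, nine hydrogens and one nitrogen. The reacting atoms are three, C6, N7 and C9, and the triple bond between N7 and C9 is drawn on both sides. The phenyl group, the ring bond that links it and all nine hydrogens are drawn alike in reactant and product. In this step, C6-N7 breaks. The product, `[N:7]#[C:9][c:6]1cccc(-c2ccccc2)c1`, is free of formal charges as drawn, and new in it is the bond C6-C9: C6 now bears the cyano group through C9, and N7 is the terminal atom of that group.

Geometries from B3LYP-D3(BJ)/def2-SVP; on them electronic energies in the gas phase, barriers from the reactant at its lowest located minimum. From B3LYP/def2-SVP to B3LYP-D3(BJ)/def2-SVP this step's barrier goes from 41.9 kcal/mol to 42.2 kcal/mol: by +0.3 kcal/mol. Over 192 steps of the class, computed alike, that change has a median of +0.2 kcal/mol; its middle eight tenths run from -0.1 kcal/mol to +0.4 kcal/mol: this step lies inside that span. A small median move, +0.2 kcal/mol: on a next step of this class computed alike allow for 0.3 kcal/mol around the barrier at B3LYP/def2-SVP with the median added: so near the sum came to the barrier at B3LYP-D3(BJ)/def2-SVP in eight of ten or more of these steps. Held against this step: the sum, 42.1 kcal/mol, lies 0.1 kcal/mol from the barrier at B3LYP-D3(BJ)/def2-SVP, 42.2 kcal/mol: inside the allowance.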